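Look at which groups sit on and next to the reacting atoms in this drawing: `CCC(=O)[C:2]#[C:3][CH2:1][O:4][CH:8]=[CH2:5]>>CCC(=O)[C:2]([CH2:5][CH:8]=[O:4])=[C:3]=[CH2:1]`. The step drawn here, read from left to right, is a propargyl Claisen-type [3,3]-sigmatropic rearrangement to an allene.

The reactant `[CH2:5]=[CH:8][O:4][CH2:1][C:3]#[C:2]C(=O)CC` is an open chain with three functional groups in a row: an ethyl ketone, an alkyne and a vinyl ether. The ketone's carbonyl carbon sits directly on C2, one end of the C3-C2 triple bond. The other alkyne carbon, C3, carries the methylene carbon C1, and C1 is bonded to the ether oxygen O4. O4 in turn carries the vinyl group: C8 is the inner carbon of that group, with one hydrogen, and C5 is its terminal methylene end. The ethyl group and the carbonyl oxygen stand outside the set of reacting atoms, and neither changes a bond in this step.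

Six atoms take part: C1, C2, C3, O4, C5 and C8. At the saddle point they form a ring of six atoms. One bond forms: C5-C2, joining the vinyl end to the alkyne carbon that holds the ketone. One bond breaks: O4-C1, the link between the ether oxygen and the methylene carbon. The other four bonds change order. C8-O4 rises to a double bond, and C5-C8 drops to a single bond. C1-C3 rises to a double bond, and C3-C2 drops from a triple to a double bond.

The product `[CH2:1]=[C:3]=[C:2]([CH2:5][CH:8]=[O:4])C(=O)CC` has a new aldehyde and a new allene: C2 now bears the ketone's carbonyl carbon and the methylene C5, which is bonded to the aldehyde carbon C8, while C3 is the centre of the allene and C1 its terminal methylene.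

Barriers from the reactant at its lowest located minimum, in electronic energy, in the gas phase, on geometries optimised at B3LYP-D3(BJ)/def2-SVP. From B3LYP-D3(BJ)/def2-SVP to ωB97M-V/def2-TZVP this step's barrier goes from 23.0 kcal/mol to 27.0 kcal/mol: by +4.0 kcal/mol. Eight of ten of the 112 steps of its class computed alike show a move between +4.0 kcal/mol and +6.5 kcal/mol, with a median of +4.7 kcal/mol: this step lies at the lower edge of that span. What to allow for on a next step of this class computed alike: 1.8 kcal/mol around the barrier at B3LYP-D3(BJ)/def2-SVP with the class's median added, as in eight of ten or more of these steps. Tried on this step: 27.7 kcal/mol expected, 27.0 kcal/mol found at ωB97M-V/def2-TZVP: off by 0.7 kcal/mol, inside the allowance.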